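Which groups sit on the reacting atoms of `C[N-:6][N+:9]#[C:5]c1ccccc1.CC(=O)[C:7]#[CH:1]>>CC(=O)[c:7]1[c:5](-c2ccccc2)[n:9][n:6](C)[cH:1]1`? In the first molecule a chain of three atoms carries the formal charges: N6 bears a methyl group and the negative charge, N9 in the middle bears the positive charge and a triple bond to C5, and C5 at the other end bears a phenyl group. The second molecule is a ketone with a terminal alkyne: C7 bears the acetyl group, C1 bears a hydrogen atom, and the triple bond C7-C1 joins them.

The step drawn here, read from left to right, is a 1,3-dipolar cycloaddition of a nitrile imine to an alkyne.

Which bonds are new? Two bonds form, C5-C7 and N6-C1, each between one end of the chain and one alkyne carbon.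

What becomes of the two triple bonds? C5-N9 and C7-C1 are both ring bonds in the product.

What shape do the reacting atoms take at the saddle point? They form a ring of five atoms: N6, N9, C5, C7 and C1.

What is new in the product `CC(=O)[c:7]1[c:5](-c2ccccc2)[n:9][n:6](C)[cH:1]1`? A five-membered ring closes and the formal charges are gone. C5 bears the phenyl group beside C7 with the acetyl group, N6 bears the methyl group beside C1 with its hydrogen, and N9 lies between N6 and C5 and bears only its two ring bonds.

Barriers from the complex of the two partners, in electronic energy, in the gas phase, on geometries optimised at B3LYP-D3(BJ)/def2-SVP.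

Between B3LYP-D3(BJ)/def2-SVP and B3LYP-D3(BJ)/def2-TZVP this step's barrier moves by +0.5 kcal/mol: from 5.3 kcal/mol to 5.8 kcal/mol. In its class 121 steps are computed alike, median move +0.8 kcal/mol; eight of ten of those steps lie between 0.0 kcal/mol and +1.2 kcal/mol: this step lies inside that span. The B3LYP-D3(BJ)/def2-TZVP barrier of a next step computed alike is estimated from its B3LYP-D3(BJ)/def2-SVP barrier by adding the class's median, and 0.8 kcal/mol is the allowance: among the steps counted the allowance covered eight of ten or more. With no median added, this step's two barriers, 5.3 kcal/mol and 5.8 kcal/mol, are 0.5 kcal/mol apart; adding the median gives 6.1 kcal/mol and leaves 0.3 kcal/mol: within the allowance. This step belongs to the 121 steps counted.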